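How far along its path does the saddle point of this step lie, and where does that stand among steps of its kind?

Let us begin with the drawing and go through it slowly: `[CH2:3]=[S+:7][O-:9].O=C/[CH:8]=[CH:2]/c1ccco1>>O=C[C@H:8]1[CH2:3][S:7][O:9][C@@H:2]1c1ccco1`. Look at what sits on each reacting atom. The molecule on the left is a chain of three atoms. C3 is a methylene end, with two hydrogens, and a double bond joins it to S7. S7 carries a formal positive charge and has no substituent of its own. A single bond joins it to O9, a terminal oxygen with a formal negative charge. In the second molecule, a double bond joins C8 and C2, and the chain is drawn trans across it. C8 carries one hydrogen and an aldehyde group, so the carbonyl carbon is directly attached to it. C2 carries one hydrogen and a furan ring, attached through the ring carbon next to the ring oxygen.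

As drawn, from left to right, this step is a 1,3-dipolar cycloaddition of a sulfine (a thiocarbonyl oxide) to an alkene.

Now follow the atoms from the left side of the arrow to the right. Two bonds form: C3-C8 and O9-C2. The methylene end therefore joins the carbon that carries the aldehyde group, and the terminal oxygen joins the carbon that carries the furan ring. C3-S7 drops to a single bond, and C8-C2 drops to a single bond. The formal charges on S7 and O9 are absent from the product as drawn. Go round the new ring of the product and you meet C8, C3, S7, O9 and C2, then C8 again: a five-membered ring with one sulfur, one oxygen and three carbons, and with sulfur bonded directly to oxygen. The aldehyde group stays on C8 and the furan ring stays on C2, and the drawing shows neither group changing any of its own bonds. C8 and C2 now each carry four different groups, and the product is drawn with a defined configuration at both. At the saddle point, the reacting atoms C3, S7, O9, C2 and C8 form a ring of five atoms, and the shape of this transition state is exo, with the aldehyde's carbonyl group s-trans to the reacting C8-C2 double bond.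

How far a bond has come means the share that it has made of its change in Wiberg bond order between the path's two ends; energies are electronic, at B3LYP-D3(BJ)/def2-SVP, in the gas phase, counted from the complex of the two partners. The barrier comes to 17.1 kcal/mol, the reaction energy to -24.0 kcal/mol. At the saddle point C3-C8 measures 2.10 Å (bond order 0.45) and O9-C2 measures 2.32 Å (bond order 0.25). There the two forming bonds have come 36% of their way on the mean; in its class, 299 steps computed alike, the median is 37% and eight of ten lie between 33% and 39%: this step lies inside that span. Up to a reaction energy of -30.6 kcal/mol, their median, these steps make up the more downhill half, with saddle points at a median of 36%; the other half at 38%: in this class the bonds have come less far at the saddle points of the more downhill steps; this step is of the less downhill half. Beside two other classes computed alike, from the most downhill on, each with its median reaction energy and the median of how far the bonds have come at its saddle points: 3,848 steps of the kind a Diels-Alder reaction: -34.9 kcal/mol, 35%; this step's own class, 299 steps: -30.6 kcal/mol, 37%; 73 steps of the kind a 1,5-shift of an acyl group between the two oxygens of an enol ester of a 1,3-dicarbonyl compound: +0.3 kcal/mol, 50%. The def2-SVP basis is too small for the bonds of oxidised sulfur. On the same geometries the more reliable ωB97M-V/def2-TZVP gives this step a barrier of 25.1 kcal/mol and a reaction energy of -21.2 kcal/mol. At ωB97M-V/def2-TZVP the median reaction energy for this step's class would be about -27 kcal/mol in place of -30.6 kcal/mol.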